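Which bonds have to be made and broken in `C/[N:2]=[C:7](\C1CCC1)[N:4]=[N+:9]=[N-:1]>>C[n:2]1[c:7](C2CCC2)[n:4][n:9][n:1]1`?

The bond to be made is N2-N1, joining the imine nitrogen to the terminal nitrogen of the azide, and the list of connections to be broken is empty. As drawn, from left to right, this step is an azide-tetrazole ring closure.

Let us take the left side slowly. The reactant is an imidoyl azide, an open chain with its imine double bond between N2 and C7 and its azide unit running from N4 through N9 to N1. The drawing places a formal positive charge on N9 and a formal negative charge on N1. At the reacting atoms, N2 carries a methyl group and C7 carries a cyclobutyl ring. N1, at the end of the chain, has one bonded neighbour in the reactant, N9, and the new bond N2-N1 gives it a second.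

Now the right side. The product is a tetrazole, and N2-N1 closes its ring. That ring has five members, four nitrogens and one carbon. The product as drawn carries no formal charges. In a drawing of the ring with localised double bonds, N2-C7 and N4-N9 each drop to a single bond and C7-N4 rises to a double bond. Both sides hold the same atoms: the product is an isomer of the reactant.

In this class one molecule becomes another; everything here is at B3LYP-D3(BJ)/def2-SVP in the gas phase, the geometries and harmonic frequencies too; both reaction energies are taken between the reactant and the product, each at its lowest located minimum, the reactant side's energy being taken off the product side's. This step's reaction energy is -17.2 kcal/mol in electronic energy and -15.8 kcal/mol with zero-point energy: a correction of +1.4 kcal/mol. Zero-point energy is what vibrations hold even at absolute zero; as many molecules leave as entered, and what changes is how stiff the vibrations are. For the 14,077 computed steps of whatever class in which one molecule becomes another, the largest with 26 non-hydrogen atoms, around a median of 0.0 kcal/mol, four in five of the corrections lie from -0.9 kcal/mol to +1.8 kcal/mol; a step of an unknown class can go by its electronic reaction energy alone, give or take 1.8 kcal/mol. +1.0 kcal/mol is the median correction of 401 counted steps of this one class; four in five of them lie from +0.9 kcal/mol to +1.7 kcal/mol; this step's own correction lies inside that range. The finer rule puts the reaction energy with zero-point energy of a further step of the class at its electronic reaction energy plus 1.0 kcal/mol, margin 0.7 kcal/mol, as far as that range reaches from the median; what the margin covers is the correction's spread, not the error of a reaction energy. Worked on this step, the rule by the count of molecules keeps -17.2 kcal/mol; computed: -15.8 kcal/mol; 1.4 kcal/mol apart, inside the count's margin of 1.8 kcal/mol. The class's rule on this step: -17.2 kcal/mol plus 1.0 kcal/mol gives -16.2 kcal/mol, 0.4 kcal/mol from the computed -15.8 kcal/mol, inside the class's margin of 0.7 kcal/mol; on this step the class's rule is the closer of the two.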